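`C[C:6](=[CH2:5])[CH:7]=[O:1].C1C[CH:9]=[CH:2]O1>>C[C:6]1=[CH:7][O:1][C@H:2]2OCC[C@H:9]2[CH2:5]1`

`C[C:6](=[CH2:5])[C:7](C)=[O:1].C1C[CH:9]=[CH:2]O1>>C[C:6]1=[C:7](C)[O:1][C@H:2]2OCC[C@H:9]2[CH2:5]1`

One class holds both reactions shown: taken from left to right as drawn, either one is a hetero-Diels-Alder reaction of a heterodiene with an alkene.

The single change between the two structures is on C7: the formyl member has a hydrogen there, the acetyl member a methyl group. On the left-hand side of each reaction stand two molecules. One is the open chain C5, C6, C7, O1, with double bonds C5-C6 and C7-O1 and a methyl group on C6. The other is a five-membered ring with one ring oxygen and the double bond C9-C2, where C2 is the carbon attached to that oxygen. On the right-hand side of each reaction stands one molecule of two fused rings: the five-membered ring and a new six-membered ring of O1, C7, C6, C5, C9 and C2, the two rings sharing C9-C2. In both members, C5-C9 and O1-C2 form. C5-C6, C7-O1 and C9-C2 each drop to a single bond, and C6-C7 rises to a double bond. On both sides the methyl group of the acetyl member sits on C7, an atom whose bonds to C6 and O1 change; C7 stands next to O1, one end of the new bond O1-C2.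

Either member's reaction energy is a difference between the separate, relaxed molecules of the two sides: right-hand side less left-hand side; the reaction energies compared are electronic ones, for the gas phase; the structures of reactants and products were optimised once, at B3LYP-D3(BJ)/def2-SVP, and both levels use them; two reaction energies within 1.0 kcal/mol of each other are too close to call; otherwise the more negative one is named as the lower.

At B3LYP-D3(BJ)/def2-SVP the formyl member shows a reaction energy of -33.4 kcal/mol, the acetyl member one of -32.1 kcal/mol, so that the formyl member lies 1.3 kcal/mol lower.

At ωB97M-V/def2-TZVP the reaction energy of the formyl member is -32.9 kcal/mol and that of the acetyl member -31.0 kcal/mol; the difference comes to 1.9 kcal/mol, and the lower value belongs to the formyl member.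

Run the acetyl member's reaction forwards and the formyl member's backwards, on paper: the energy of that exchange is the acetyl member's reaction energy less the formyl member's.

From B3LYP-D3(BJ)/def2-SVP to ωB97M-V/def2-TZVP, +0.5 kcal/mol is the shift of the formyl member's reaction energy and +1.1 kcal/mol that of the acetyl member's; that takes the difference from +1.3 kcal/mol to +1.9 kcal/mol: a change of 0.6 kcal/mol.

For 112 counted pairs from 141 reactions of the class, one reaction energy shifts by 0.7 kcal/mol and a pair's difference by 0.2 kcal/mol (median sizes); in eight pairs out of ten the difference changes by 0.6 kcal/mol at most; a lower member can be named at B3LYP-D3(BJ)/def2-SVP in 76 pairs: at ωB97M-V/def2-TZVP the same member is lower in 74, the other in none, and the call is too close in 2; this pair was itself counted for the class.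

On a further pair from this class, the difference at ωB97M-V/def2-TZVP can be put equal to the one at B3LYP-D3(BJ)/def2-SVP, a rule that is off by 0.6 kcal/mol or less eight times out of ten; the ranking is kept in 74 of 76 ranked pairs; for a single reaction energy the median shift is 0.7 kcal/mol: at least twice a difference's 0.2 kcal/mol; the accuracy of either level is not what these counts test.

This pair: a change of 0.6 kcal/mol in the difference, within the 0.6 kcal/mol that covers eight pairs in ten; the ranking is the same both times: the formyl member lies lower at B3LYP-D3(BJ)/def2-SVP and at ωB97M-V/def2-TZVP.

How often such an estimate holds was counted on some computed cases of the class; for further cases it may hold less often.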